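The question is how high the barrier of this step lies and where the step leads: `C[Si](C)(C)C[C@@H:6]1[CH:4]=[CH:9][CH2:5][S:8]1(=O)=O>>C[Si](C)(C)C/[CH:6]=[CH:4]\[CH:9]=[CH2:5].O=[S:8]=O`.

The reactant is a five-membered ring that holds one sulfur bearing two oxygens. S8 is bonded to C5 and to C6. C6 carries a hydrogen and the trimethylsilylmethyl group, C5 is a methylene end, and C4 and C9 share the double bond of the ring. C4 stands next to C6, and C9 stands next to C5. In the step C6-S8 breaks, C5-S8 breaks, C4-C9 drops to a single bond, and C6-C4 and C9-C5 each rise to a double bond. As drawn, from left to right, this step is a cheletropic loss of sulfur dioxide from a 3-sulfolene to a diene.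

The forecaster reasoned that the trimethylsilylmethyl group would act as a weak sigma donor. The forecaster reasoned that this group would support the developing double bond and the partial positive character at C6. The barrier should therefore be a little lower than for the unsubstituted parent. For the energy of the step, the forecaster reasoned that the conjugation gained in the diene would have to be weighed against the two carbon-sulfur bonds lost, and it mistakenly counted a second sulfur-oxygen pi bond as formed, though the reactant already has both sulfur-oxygen double bonds. It thought the cis arrangement at the new double bond would be slightly less favourable than trans. The forecaster concluded that the step should be endothermic in electronic energy, since that energy would include none of the entropy gain.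

Energies are given in electronic energy at ωB97M-V/def2-TZVP//B3LYP-D3(BJ)/def2-SVP in the gas phase, unless something else is named, and a barrier is counted from the reactant at its lowest located minimum. The calculation gives the step a 36.6 kcal/mol barrier in electronic energy above the reactant at its lowest located minimum at ωB97M-V/def2-TZVP//B3LYP-D3(BJ)/def2-SVP in the gas phase. The blind forecast of 34.0 kcal/mol for the barrier in electronic energy above the reactant at its lowest located minimum at ωB97M-V/def2-TZVP//B3LYP-D3(BJ)/def2-SVP in the gas phase was 2.6 kcal/mol too low.

Next comes the level of theory, on unchanged geometries. The barrier in electronic energy above the reactant at its lowest located minimum in the gas phase, always with the saddle point and the minima on both sides as optimised at B3LYP-D3(BJ)/def2-SVP, comes to 24.4 kcal/mol at B3LYP-D3(BJ)/def2-SVP, 33.4 kcal/mol at M06-2X/6-31G(d), 35.4 kcal/mol at ωB97X-D/def2-TZVP and 36.6 kcal/mol at ωB97M-V/def2-TZVP. Taken one at a time, set against B3LYP-D3(BJ)/def2-SVP, M06-2X/6-31G(d)//B3LYP-D3(BJ)/def2-SVP raises the barrier, counted from the reactant at its lowest located minimum, by 9.0 kcal/mol, both in electronic energy in the gas phase. Likewise, set against B3LYP-D3(BJ)/def2-SVP, ωB97X-D/def2-TZVP//B3LYP-D3(BJ)/def2-SVP raises the barrier, counted from the reactant at its lowest located minimum, by 11.0 kcal/mol, both in electronic energy in the gas phase.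

Last comes the medium, with two continuum models for each of two solvents. For the first solvent, going from the gas phase to a conductor-like polarizable continuum model of acetonitrile at B3LYP-D3(BJ)/def2-SVP, in electronic energy, moves the barrier, counted from the reactant at its lowest located minimum, by 0.1 kcal/mol, which counts as about the same, and going from the gas phase to the SMD (solvation model based on density) continuum model of acetonitrile at B3LYP-D3(BJ)/def2-SVP, in electronic energy, moves the barrier, counted from the reactant at its lowest located minimum, by 0.3 kcal/mol, which counts as about the same. For the second solvent, going from the gas phase to a conductor-like polarizable continuum model of toluene at B3LYP-D3(BJ)/def2-SVP, in electronic energy, moves the barrier, counted from the reactant at its lowest located minimum, by 0.1 kcal/mol, which counts as about the same, and going from the gas phase to the SMD (solvation model based on density) continuum model of toluene at B3LYP-D3(BJ)/def2-SVP, in electronic energy, moves the barrier, counted from the reactant at its lowest located minimum, by 0.5 kcal/mol, which counts as about the same.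

That leaves the end of the path. The step shows a reaction energy of 12.8 kcal/mol in electronic energy between the minima at the two ends of the path at ωB97M-V/def2-TZVP//B3LYP-D3(BJ)/def2-SVP in the gas phase. The same path has a reaction energy of 0.8 kcal/mol in electronic energy between the minima at the two ends of the path at B3LYP-D3(BJ)/def2-SVP in the gas phase. The two sides have a reaction energy of 16.8 kcal/mol in electronic energy between the separate, relaxed molecules of the two sides at ωB97M-V/def2-TZVP//B3LYP-D3(BJ)/def2-SVP in the gas phase. The blind forecast of 9.0 kcal/mol for the reaction energy in electronic energy between the separate, relaxed molecules of the two sides at ωB97M-V/def2-TZVP//B3LYP-D3(BJ)/def2-SVP in the gas phase was 7.8 kcal/mol too low.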